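Question: how does the enol-ynamine `C/C=C(\O)C#CN` close to the three-membered ring of `CC1C(O)=C1[C-]=[NH2+]`, where on the path does the transition state lie, and how high is the barrier?

Start with the groups around the reacting atoms, using the labels of `C/[CH:9]=[C:6](\O)[C:4]#[C:2][NH2:1]>>C[CH:9]1[C:4]([C-:2]=[NH2+:1])=[C:6]1O`. C9 is the outer carbon of the alkene and carries a methyl group and one hydrogen. Its neighbour C6 carries the hydroxyl group and is joined to C4, the inner carbon of the alkyne. The outer alkyne carbon C2 carries the amino nitrogen N1. As drawn, no bond breaks. C9-C4 forms, and with C6 between the two atoms a ring of three carbons closes. In the drawn product C6-C9 drops to a single bond, C6-C4 rises to a double bond, C4-C2 drops to a single bond and N1-C2 rises to a double bond, leaving a formal negative charge on C2 and a formal positive charge on N1.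

From these structures the forecaster reasoned that the hydroxyl group would push electron density toward C9, and that the amino group would polarise the alkyne so that C2 could carry the displaced electron pair, but it mistook the direction of that polarisation, which in an ynamine moves pi density toward the far carbon, C4. The forecaster expected a small unsaturated ring, lost conjugation and separated charges to make the product costly. It reasoned that a step with so costly a product should have a transition state close to the product, with the ring almost closed. The forecaster argued that one new bond with its accompanying shift of the pi electrons should leave no room for an intermediate or plateau. For the height of the barrier, the forecaster thought that closing the ring while separating charge would cost more than an ordinary pericyclic closure, and it expected the two substituents to take something off that cost.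

Now follow the path. Two conventions are needed: the level is B3LYP-D3(BJ)/def2-SVP in the gas phase and the energies are given in electronic energy, unless something else is named; a barrier is counted from the minimum at the reactant end of the path, and bond orders are Wiberg bond orders in the IAO basis. Look at the separation of C9 and C4 at the start of the stretch: 3% into the stretch of the path in which the bonds change, the electronic energy at B3LYP-D3(BJ)/def2-SVP in the gas phase stands at 24.9 kcal/mol above the minimum at the reactant end of the path; C9-C4 is 2.30 Å long (bond order 0.06). Next, look at the same pair of atoms at the top of the profile: 71% into that stretch the energy stands at 46.1 kcal/mol; C9-C4 is 1.83 Å long (bond order 0.59). That top point is the saddle point, where the reacting atoms form a ring of three atoms, and the climb to it comes out as a barrier of 46.1 kcal/mol in electronic energy above the minimum at the reactant end of the path at B3LYP-D3(BJ)/def2-SVP in the gas phase. On the same geometries the second level yields a barrier of 47.7 kcal/mol in electronic energy above the minimum at the reactant end of the path at ωB97M-V/def2-TZVP//B3LYP-D3(BJ)/def2-SVP in the gas phase. As to the height, the blind forecast of 45.0 kcal/mol for the barrier in electronic energy above the minimum at the reactant end of the path at B3LYP-D3(BJ)/def2-SVP in the gas phase lies 1.1 kcal/mol under the calculated value and counts as a hit. On the place of the saddle point along the path: the blind forecast that the transition state would be late holds: judged by how far the bond changes have come, the transition state is late. The forecast that the path would run in one stage holds: the path runs in one stage.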